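The question is which bonds change in the step `C[CH:8]([NH:5][CH:4]1CC1)[CH2:7]O>>C/[CH:8]=[NH+:5]\[C-:4]1CC1.O[CH3:7]`, where its transition state lies and how high its barrier is.

Start with the structures. C4 is a carbon of a three-membered ring; it carries H4 and is bonded to N5. N5 is an amine nitrogen with one hydrogen of its own, and it links C4 to C8. C8 bears a methyl group and the hydroxymethyl carbon C7. Two species stand on the right, `C/[CH:8]=[NH+:5]\[C-:4]1CC1` and methanol, `[CH3:7]O`. In the first, N5 has a formal positive charge and a double bond to C8, while C4 stays in the three-membered ring with a formal negative charge. In methanol, C7 keeps its oxygen and holds the former H4. So C7-H4 forms, C4-H4 breaks, C8-C7 breaks, and C8-N5 rises to a double bond.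

From these structures one would expect a strongly uphill step. The forecaster reasoned that separated charges and a poorly stabilised carbanion at C4 would cost much energy. It expected a barrier well above that reaction energy, in the range of carbon-carbon fragmentations of unactivated amines. The forecaster reasoned that the lone pair on N5 should loosen C8-C7 and that H4 would leave C4 only once C7 stood close to it. C8-C7 should then be markedly stretched before C7-H4 had formed to any extent, with C4-H4 breaking last. The forecaster concluded that a product so high in energy would give a late transition state. It expected a single stage with no hidden intermediate.

Now the calculation. What follows is electronic energy at B3LYP-D3(BJ)/def2-SVP in the gas phase wherever nothing else is named, with each barrier counted from the minimum at the reactant end of the path. Bond orders are Wiberg bond orders in the IAO basis and charges are IAO charges.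

On the bonds C7-H4, C4-H4 and C8-C7, 3% into the stretch of the path in which the bonds change, the electronic energy at B3LYP-D3(BJ)/def2-SVP in the gas phase stands at 34.8 kcal/mol above the minimum at the reactant end of the path; C7-H4 is 2.16 Å long (bond order 0.01), C4-H4 is 1.09 Å long (0.92), C8-C7 is 1.97 Å long (0.84).

Where does the transition state lie? The transition state lies at 69% of the stretch of the path in which the bonds change. The blind forecast that the transition state would be late does not hold: judged by how far the bond changes have come, the transition state is central.

Now the height of that saddle point. The calculation gives a barrier of 83.5 kcal/mol in electronic energy above the minimum at the reactant end of the path at B3LYP-D3(BJ)/def2-SVP in the gas phase. Beside it stands a barrier of 92.0 kcal/mol in electronic energy above the minimum at the reactant end of the path at ωB97M-V/def2-TZVP//B3LYP-D3(BJ)/def2-SVP in the gas phase. The blind forecast of 68.0 kcal/mol for the barrier in electronic energy above the minimum at the reactant end of the path at B3LYP-D3(BJ)/def2-SVP in the gas phase lies 15.5 kcal/mol under the calculated value.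

Do the bonds change together or one after the other? Along the path C7-H4 and C4-H4 change together. As for the sequence involving the carbon-carbon bond, the blind forecast that C8-C7 would change before C7-H4 along the path has the numbers leaning in its favour: they put C8-C7 ahead, though not by enough on every measure for a firm call. The forecast that the path would run in one stage holds: the path runs in one stage.

Look once more at C7-H4, C4-H4 and C8-C7. 75% into the stretch of the path in which the bonds change, the electronic energy at B3LYP-D3(BJ)/def2-SVP in the gas phase stands at 78.4 kcal/mol above the minimum at the reactant end of the path; C7-H4 is 1.25 Å long (bond order 0.69), C4-H4 is 1.56 Å long (0.26), C8-C7 is 2.66 Å long (0.14).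

The point at 75% of that stretch is not the path's end: its energy stands 30.2 kcal/mol above the minimum at the product end of the path. The calculation puts the step at a 48.2 kcal/mol reaction energy in electronic energy between the minima at the two ends of the path at B3LYP-D3(BJ)/def2-SVP in the gas phase. B3LYP-D3(BJ)/def2-SVP puts this step's reaction energy too low: on the same geometries ωB97M-V/def2-TZVP gives +58.2 kcal/mol.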